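`C1C[C:6](=[O+:7][O-:8])C1.CC(=O)OCC[SH:5]`

I begin with the drawing and stay with it for a while. One molecule is a four-membered carbon ring. Its ring atom C6 carries O7, and O7 carries O8. C6 and O7 are joined by a double bond. O7 bears the positive formal charge and O8 the negative one. The other molecule is a chain. At one end sits the ester group, at the other end sits S5 with H5 on it, and two carbons lie between them. I write the step out: `C1C[C:6](=[O+:7][O-:8])C1.CC(=O)OCC[SH:5]>>CC(=O)OCC[S:5][C:6]1([O:7][OH:8])CCC1`.

As drawn, from left to right, this step is an addition of the S-H bond of a single thiol molecule across a carbonyl oxide, computed in the gas phase.

Now I compare the two sides atom by atom. On the right, C6 has four neighbours: S5, O7 and its two ring carbons. O7 still holds O8, and O8 now holds the former H5. So C6-S5 forms, O8-H5 forms and S5-H5 breaks. C6-O7 drops to a single bond. The ring stays whole, and the ester group stays as drawn. H5 is the atom that travels: it leaves S5 and lands on O8. Two new bonds, one broken bond. I commit to that bookkeeping.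

Still open: where the transition state lies, how high it stands, and how the bonds run against each other. For those I need the calculation. Here the level is B3LYP-D3(BJ)/def2-SVP in the gas phase, energies are told in electronic energy and a barrier is measured from the complex of the two partners, save where something else is named. The bond orders are of Wiberg's kind, in the IAO basis.

I fix my eyes on C6-S5, O8-H5 and S5-H5. At 27% of the stretch of the path in which the bonds change, the electronic energy at B3LYP-D3(BJ)/def2-SVP in the gas phase is 1.7 kcal/mol above the complex of the two partners, with C6-S5 at 2.62 Å (bond order 0.25), O8-H5 at 1.63 Å (0.19), S5-H5 at 1.44 Å (0.77).

Where does the transition state lie? 27% of the stretch of the path in which the bonds change lies before the transition state.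

How far have the three bonds moved at that saddle point? At the transition state the three forming and breaking bonds stand, on average, at 20% of their change in bond order; under 40% counts as early and over 60% as late, so it is early; the per cent of the stretch measures something else, the place on the way.

How high does it stand? The calculation puts the climb at a 1.7 kcal/mol barrier at B3LYP-D3(BJ)/def2-SVP in the gas phase, in electronic energy, above the complex of the two partners. Beside it stands a 3.7 kcal/mol barrier at ωB97M-V/def2-TZVP//B3LYP-D3(BJ)/def2-SVP in the gas phase, in electronic energy, above the complex of the two partners.

Now the order of events. Do O8-H5 and S5-H5 change together, or one after the other? Along the path O8-H5 and S5-H5 change together.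

And at the transition state, which of those two has come further? At the transition state, O8-H5 and S5-H5 are about equally far along.

Where on the stretch does each of the three bonds reach the middle of its change? C6-S5 reaches half of its change at 42% of the stretch of the path in which the bonds change, O8-H5 reaches half of its change at 38% of that stretch, and S5-H5 reaches half of its change at 40% of that stretch.

I note the shape as a plain fact. Along the path the bonds change in one stage.

I turn to C6-S5, O8-H5 and S5-H5 once more. At 75% of the stretch of the path in which the bonds change, the electronic energy at B3LYP-D3(BJ)/def2-SVP in the gas phase is 22.7 kcal/mol below the complex of the two partners, with C6-S5 at 2.16 Å (bond order 0.79), O8-H5 at 1.00 Å (0.74), S5-H5 at 2.10 Å (0.14). The path goes on beyond the point at 75% of that stretch: the energy there is still 14.1 kcal/mol above the minimum at the product end of the path. For the whole step the calculation gives a -36.8 kcal/mol reaction energy at B3LYP-D3(BJ)/def2-SVP in the gas phase, in electronic energy, between the minima at the two ends of the path.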